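`CO[C:1]1=[N:8][C@@H:4](c2ccccc2Cl)[CH2:2]1`

The bond C2-C4 has to break, C2-C1 rises to a double bond, N8-C4 rises to a double bond, and C1-N8 drops to a single bond. These four changes make up the whole of the reaction `CO[C:1]1=[N:8][C@@H:4](c2ccccc2Cl)[CH2:2]1>>CO[C:1](/[N:8]=[CH:4]/c1ccccc1Cl)=[CH2:2]`, and the product joins no pair of atoms that is not already joined in the reactant. Reactant and product are therefore isomers. The reactant `CO[C:1]1=[N:8][C@@H:4](c2ccccc2Cl)[CH2:2]1` is a four-membered ring of three carbon atoms and one nitrogen atom, with one double bond inside the ring. Going round the ring, C1 is joined to N8, N8 to C4, C4 to C2, and C2 back to C1. C1 bears the methoxy group through its oxygen atom. N8 carries no substituent. C4 bears one hydrogen atom and the ortho-chlorophenyl group, and it is the one stereocentre of the molecule. C2 is a methylene carbon with two hydrogen atoms and no other group. The chlorine atom stands on the phenyl ring, at the carbon next to the one attached to C4. The product `[CH2:2]=[C:1](/[N:8]=[CH:4]/c1ccccc1Cl)OC` is an open chain with the backbone C2, C1, N8, C4, and each group stays on its atom. C2 is now the terminal methylene end of the chain and holds both of its hydrogen atoms. C1 holds the methoxy group, so that group ends up on the alkene carbon that also bears N8. N8 stands between C1 and C4 as the imine nitrogen, still with no substituent. C4 is the imine carbon and holds its hydrogen atom and the ortho-chlorophenyl group, so the aryl ring stands directly on the imine. The phenyl ring and its chlorine atom are untouched in the drawn change. The stereocentre at C4 is gone in the product, and the double bond at that carbon is drawn in the (E) form. This reaction's class has a card, which rests on 41 reactions of our own computing; each is, as drawn, a four-electron ring opening of a 1-azetine, and has a path that joins its two ends; all of them are computed here along the path that forms the new carbon-nitrogen double bond in the (E) form, and start from a 2-methoxy-1-azetine with a group at position 4. Energies are electronic energies at ωB97M-V/def2-TZVP//B3LYP-D3(BJ)/def2-SVP in the gas phase; a barrier counts from the minimum at the reactant end of the path. The card's barriers have a median of 34.8 kcal/mol; eight of ten lie between 27.7 kcal/mol and 38.9 kcal/mol. How far such an estimate carries, the members show: left out in turn and given the median of the others, they are missed by 2.9 kcal/mol on the mean; for 54% of them the estimate lies within two kcal/mol. For this reaction the estimate, the median of the other members, is 34.8 kcal/mol. The calculation gives a barrier of 35.7 kcal/mol. That lies inside the span of the card's middle eight tenths. The estimate is 0.9 kcal/mol too low; this miss is smaller than the card's mean error, 2.9 kcal/mol. At the saddle point, for C2-C4 the card's middle eight tenths run from 2.12 Å to 2.17 Å, the card's estimate is 2.16 Å, the calculated length 2.17 Å. The saddle point is central, judged by how far the bond changes have come.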